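`F/[CH:2]=[CH:6]/[CH:7]=[CH2:9].C1CC1[CH:3]=[O:4]`

Fluorine sits on C2, one end carbon of the diene `F/[CH:2]=[CH:6]/[CH:7]=[CH2:9]`, and the other end of that diene, C9, is a methylene carbon with no substituent. The partner is the aldehyde `C1CC1[CH:3]=[O:4]`: its carbonyl carbon C3 bears a hydrogen and a cyclopropyl group, and its carbonyl oxygen is O4. The reaction as drawn is `F/[CH:2]=[CH:6]/[CH:7]=[CH2:9].C1CC1[CH:3]=[O:4]>>F[C@H:2]1[CH:6]=[CH:7][CH2:9][O:4][C@@H:3]1C1CC1`. As drawn, from left to right, this step is a hetero-Diels-Alder reaction of a diene with a heterodienophile.

Two bonds form in this step: C2-C3 joins the fluorine-bearing diene end to the carbonyl carbon, and C9-O4 joins the methylene end to the carbonyl oxygen. C2-C6 drops to a single bond, C7-C9 drops to a single bond, and C6-C7 rises to a double bond. C3-O4 drops to a single bond. At the saddle point the reacting atoms form a ring of six atoms, and the transition state is exo. The product `F[C@H:2]1[CH:6]=[CH:7][CH2:9][O:4][C@@H:3]1C1CC1` has a new six-membered ring with O4 in it: C2 now bears fluorine, hydrogen and C3, C3 bears the cyclopropyl group, hydrogen and O4, and C9 is a methylene group bonded to O4.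

Both barriers count from the separated molecules, at B3LYP-D3(BJ)/def2-SVP in the gas phase, with geometries and harmonic frequencies of that level; in this class two molecules meet at the saddle point. At absolute zero the vibrations still hold energy, the zero-point energy; its change up to the saddle point corrects the electronic barrier. This step's barrier is 23.4 kcal/mol in electronic energy and 25.4 kcal/mol with zero-point energy: a correction of +2.0 kcal/mol. Four in five of 630 counted steps of the class show a correction from +1.4 kcal/mol to +2.5 kcal/mol, median +2.0 kcal/mol; this step's correction lies inside that range. The rule to carry over: electronic barrier plus 2.0 kcal/mol gives the barrier with zero-point energy, within 0.6 kcal/mol for at least four in five counted steps. Applied here the rule yields 25.4 kcal/mol, the calculation 25.4 kcal/mol; that leaves 0.0 kcal/mol, which is inside the margin.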